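`Cl[C:1]#[N+:7][N-:8]c1ccccc1.C1CC1[C:6]#[CH:4]`

I start with the ring of atoms in which the bonds change: at the saddle point C1, N7, N8, C6 and C4 form a ring of five atoms. The step as drawn is `Cl[C:1]#[N+:7][N-:8]c1ccccc1.C1CC1[C:6]#[CH:4]>>Cl[c:1]1[n:7][n:8](-c2ccccc2)[c:6](C2CC2)[cH:4]1`. As drawn, from left to right, this step is a 1,3-dipolar cycloaddition of a nitrile imine to an alkyne.

Now I read the left side. C1 carries the chlorine and is triply bonded to N7. N7 bears the plus charge. N8 bears the minus charge and carries the phenyl ring. In the alkyne, C6 carries the cyclopropyl group and C4 carries the hydrogen. Next I read the right side. Two bonds form. C1-C4 is a new bond. N8-C6 is a new bond, and it closes the ring. The formal charges on N7 and N8 are gone.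

I fix the geometry next. The saddle point and the minima on both sides were optimised at B3LYP-D3(BJ)/def2-SVP. Every other level is a single point on those structures. So I have three questions. How high is the barrier at the geometry's own level? What does the starting point of the count do to it? What does each other level give?

I need a convention for the energies: the level is B3LYP-D3(BJ)/def2-SVP in the gas phase, the energies are given in electronic energy and a barrier is counted from the separated molecules, unless something else is named. The calculation gives a 0.5 kcal/mol barrier at B3LYP-D3(BJ)/def2-SVP in the gas phase, in electronic energy, above the separated molecules. And from the complex of the two partners? Here I get a 6.5 kcal/mol barrier at B3LYP-D3(BJ)/def2-SVP in the gas phase, in electronic energy, above the complex of the two partners. Counted from the complex of the two partners the barrier in electronic energy at B3LYP-D3(BJ)/def2-SVP in the gas phase is 6.0 kcal/mol higher than counted from the separated molecules. The depth of the complex is no sharp number here: in a double-zeta basis close partners borrow each other's basis functions, and that lowers both the complex and the transition state by a few kcal/mol against the separated molecules. I also want the energy of the whole step. For that I have a -112.0 kcal/mol reaction energy at B3LYP-D3(BJ)/def2-SVP in the gas phase, in electronic energy, between the separate, relaxed molecules of the two sides.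

Now I keep the structures and take the other two levels in turn. The next single point yields a 3.5 kcal/mol barrier at ωB97X-D/def2-SVP//B3LYP-D3(BJ)/def2-SVP in the gas phase, in electronic energy, above the separated molecules. I note the shift: from B3LYP-D3(BJ)/def2-SVP to ωB97X-D/def2-SVP//B3LYP-D3(BJ)/def2-SVP the barrier, counted from the separated molecules, rises by 3.0 kcal/mol; both barriers are in electronic energy in the gas phase. For the whole step this level has a -122.7 kcal/mol reaction energy at ωB97X-D/def2-SVP//B3LYP-D3(BJ)/def2-SVP in the gas phase, in electronic energy, between the separate, relaxed molecules of the two sides.

The remaining single point brings a 3.8 kcal/mol barrier at ωB97X-D/6-311+G(d,p)//B3LYP-D3(BJ)/def2-SVP in the gas phase, in electronic energy, above the separated molecules. Again I note the shift: from B3LYP-D3(BJ)/def2-SVP to ωB97X-D/6-311+G(d,p)//B3LYP-D3(BJ)/def2-SVP the barrier, counted from the separated molecules, rises by 3.3 kcal/mol; both barriers are in electronic energy in the gas phase. The whole step stands at a -116.8 kcal/mol reaction energy at ωB97X-D/6-311+G(d,p)//B3LYP-D3(BJ)/def2-SVP in the gas phase, in electronic energy, between the separate, relaxed molecules of the two sides.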